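Which bonds have to be made, which have to be broken, and between which labelled atoms? You can read them off the reaction as drawn: `COC(=O)O[C:2]1=[C:4](C(=O)OC)[C:10](=[O:3])[C:7](=[O:1])[O:5]1>>COC(=O)O[C:2]([C:4](C(=O)OC)=[C:10]=[O:3])=[O:5].[C-:7]#[O+:1]`. The step drawn here, read from left to right, is a loss of carbon monoxide from a furan-2,3-dione to an alpha-oxoketene.

Count them with me: two bonds break, O5-C7 and C7-C10, and none forms. What is the reactant? You have a five-membered ring of C2, C4, C10, C7 and O5, with O5 as its one ring oxygen. C7 and C10 are direct neighbours in that ring, and each bears a carbonyl oxygen: O1 on C7 and O3 on C10. C2 and C4 are joined by the ring's carbon-carbon double bond. What sits on those two carbons? C2 carries a methyl carbonate group, attached through an oxygen, and C4 carries a methyl ester group. Where does C7 go? It leaves the ring with O1 as carbon monoxide, and C7-O1 rises to a triple bond, drawn with a negative formal charge on C7 and a positive one on O1. And what happens in the remaining fragment, now an open chain? O5-C2 rises to a double bond. C4-C2 drops to a single bond. C10-C4 rises to a double bond, and C10 ends doubly bonded to both C4 and O3.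

Every structure stays as optimised in the gas phase; a solvent model changes the energy alone; barriers are told in electronic energy, at B3LYP-D3(BJ)/def2-SVP; as its zero a barrier has the reactant at its lowest located minimum. This step has a barrier of 22.4 kcal/mol in the gas phase and one of 23.3 kcal/mol in a conductor-like polarizable continuum model of toluene, a shift of +0.9 kcal/mol with the change of medium. With 368 steps of this class counted, this change of medium moves the barrier by +1.7 kcal/mol in the median; +0.9 kcal/mol to +2.0 kcal/mol covers eight of ten steps; this step is one of the counted; it lies at the lower edge of that span. Should a further step of the class come up, the estimate of the barrier in the conductor-like model of toluene is the value in the gas phase plus 1.7 kcal/mol, the margin being 0.8 kcal/mol (so far does the span reach from its median); what the margin covers is the shift's spread among the counted steps, not a model's error. On the present step 22.4 kcal/mol plus 1.7 kcal/mol comes out at 24.1 kcal/mol, while the conductor-like model of toluene gives 23.3 kcal/mol, and that leaves 0.8 kcal/mol, inside the margin; with nothing added the gap would be 0.9 kcal/mol.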